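On the left of `C[BH-:1](C)[N+:6](Cc1ccccc1)=[CH2:7]>>C[B:1](C)[N:6](Cc1ccccc1)[CH3:7]`, boron B1 carries two methyl groups and the hydrogen H1, and it is bonded to N6. N6 also carries a benzyl group and is drawn double-bonded to C7, a methylene end. The formal charges are minus on B1 and plus on N6. On the right both charges are gone: B1 keeps its two methyl groups and has lost H1, and C7 has become a methyl group on N6. Going from left to right, H1-C7 forms, B1-H1 breaks, and C7-N6 drops to a single bond. B1 and C7 are both bonded to N6, so H1 moves between two atoms that share one neighbour.

The step drawn here, read from left to right, is a hydride shift from boron to carbon in the Lewis adduct of a borane and an imine. The step starts from the Lewis adduct of the borane and the imine, and the B-N bond stays; the saddle point and the path are computed here for that adduct alone, in the gas phase.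

When someone quotes me a barrier, I want to know which barrier. How high is the climb from the adduct to the saddle point? Does that figure move when the kind of energy changes, and by how much at each stage? And where does the step end up?

A word on the bookkeeping: unless something else is named, barriers are counted from the reactant at its lowest located minimum and given in electronic energy, in the gas phase, at ωB97M-V/def2-TZVP//B3LYP-D3(BJ)/def2-SVP. For the bare electronic energy, the calculation arrives at a barrier that comes to 27.9 kcal/mol above the reactant at its lowest located minimum, in electronic energy at ωB97M-V/def2-TZVP//B3LYP-D3(BJ)/def2-SVP in the gas phase.

Every figure from here on belongs to the same saddle point and the same reactant; only the bookkeeping changes. The vibrations come into the count now. With zero-point energy included, the step has a barrier that comes to 26.3 kcal/mol above the reactant at its lowest located minimum, in electronic energy with zero-point energy at ωB97M-V/def2-TZVP//B3LYP-D3(BJ)/def2-SVP in the gas phase.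

The enthalpy of activation is the heat content of the saddle point minus that of the reactant, taken at the same temperature with the thermal energy of both counted in. For this step, enthalpy brings a barrier that comes to 26.3 kcal/mol above the reactant at its lowest located minimum, in enthalpy at ωB97M-V/def2-TZVP//B3LYP-D3(BJ)/def2-SVP in the gas phase.

The harmonic treatment gives a barrier that comes to 26.5 kcal/mol above the reactant at its lowest located minimum, in free energy (harmonic, 1 atm) at ωB97M-V/def2-TZVP//B3LYP-D3(BJ)/def2-SVP in the gas phase. Handling the low modes after Grimme gives a barrier that comes to 26.4 kcal/mol above the reactant at its lowest located minimum, in free energy (low modes after Grimme, 1 atm) at ωB97M-V/def2-TZVP//B3LYP-D3(BJ)/def2-SVP in the gas phase.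

The standard state is the last switch to try, on each of those two treatments. The harmonic treatment now gives a barrier that comes to 26.5 kcal/mol above the reactant at its lowest located minimum, in free energy (harmonic, 1 M) at ωB97M-V/def2-TZVP//B3LYP-D3(BJ)/def2-SVP in the gas phase. The Grimme treatment gives a barrier that comes to 26.4 kcal/mol above the reactant at its lowest located minimum, in free energy (low modes after Grimme, 1 M) at ωB97M-V/def2-TZVP//B3LYP-D3(BJ)/def2-SVP in the gas phase.

That covers the climb. Now the far end of the path, where C7 carries the former H1 and B1 is left with three bonds.

The step has a reaction energy that comes to -36.4 kcal/mol between the minima at the two ends of the path, in electronic energy at B3LYP-D3(BJ)/def2-SVP in the gas phase. It also has a reaction energy that comes to -36.2 kcal/mol between the minima at the two ends of the path, in electronic energy at ωB97M-V/def2-TZVP//B3LYP-D3(BJ)/def2-SVP in the gas phase.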